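Two bonds have to break in `CCC[C@@H:6]1[CH2:2][CH2:7][C:9]1=O>>CCC[CH:6]=[CH2:2].O=[C:9]=[CH2:7]`: C7-C2 and C6-C9. No bond has to form between atoms that are unconnected in the reactant, and the two remaining ring bonds, C7-C9 and C2-C6, each rise to a double bond. The reactant is a cyclobutanone with a propyl chain on a carbon next to the carbonyl group. Its ring holds four carbon atoms, which read C9, C6, C2 and C7 going round, and C7 closes back onto C9. C9 is the carbonyl carbon, C6 bears the propyl chain and one hydrogen and is the one stereocentre, and C2 and C7 are methylene groups. C7-C2 and C6-C9 stand opposite each other in the ring and share no atom, so breaking both cuts the ring into two pairs of carbon atoms. One pair is C6 and C2. C2-C6 rises to a double bond, and the product is the terminal alkene `[CH2:2]=[CH:6]CCC`, with the propyl chain still on C6. The other pair is C7 and C9. C7-C9 rises to a double bond while C9 keeps its oxygen, and the product is ketene `[CH2:7]=[C:9]=O`, whose central carbon C9 carries two double bonds. No hydrogen changes place: C2 and C7 each keep two, and C6 keeps one. C6 carries a double bond in the alkene and is no stereocentre there, so the configuration drawn in the reactant is lost. One molecule thus gives two, and every carbon and the oxygen of the reactant stand in one of them. How high is the saddle point between the ring and the two fragments?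

Each number in a solvent rests on single points at the gas-phase geometries, in electronic energy at B3LYP-D3(BJ)/def2-SVP, and is set against the gas phase; the barrier is counted from the minimum at the reactant end of the path; up to 0.5 kcal/mol counts as about the same. The calculation gives the cleavage of the ring a barrier of 53.4 kcal/mol in the gas phase. The conductor-like model lowers the barrier by 2.7 kcal/mol in acetonitrile and lowers it by 1.4 kcal/mol in toluene. SMD lowers the barrier by 1.5 kcal/mol in acetonitrile and raises it by 0.1 kcal/mol in toluene: the second counts as about the same as in the gas phase. Between the conductor-like model and SMD the barrier differs most for toluene: by 1.5 kcal/mol, SMD's being the higher. By charge is meant the IAO charge. The labelled atoms are the four ring carbons C2, C6, C7 and C9 as drawn: C7-C2 and C6-C9 break, and C7-C9 and C2-C6 each rise to a double bond. Signs aside, the labelled atoms bear about as much charge at the transition state as at the reactant end of the path. Of every 100 steps computed alike whose labelled atoms bear about as much charge, signs aside, at the transition state, acetonitrile in the conductor-like model lowers the barrier in 51, leaves it about the same in 33 and raises it in 16: this step is one of the 51 with the lower barrier; in SMD acetonitrile lowers this step's barrier.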